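How high is the barrier to turning one ring of this biaryl past the other? `c1[cH:10][c:7]([c:9](cc1OC)[F:1])-[c:5]1[cH:4]c(C(N)=O)nc2OC(C)(C)C[CH2:8][c:3]21` The moving part is C5-C7, the bond joining a pyridine ring, fused to a saturated oxygen ring and carrying an amide, to a benzene ring carrying a methoxy group. No bond forms or breaks: this is the passage of two linked aromatic rings through one plane. Of the four atoms beside the axis, C9 bears a fluorine, C10 bears a hydrogen, C3 belongs to a fused ring and C4 bears a hydrogen. Going through the plane brings C3 past C10 and C4 past C9. The origin of both geometries and energies is OrbMol v2, which is a neural network potential.

Working from the drawing alone, the forecaster counted the neighbours of the axis and judged this a biaryl with a small group, a medium group and a pair of hydrogens around the bond. The passage being crossed was taken as the easier of the flat routes, as the ring methylene and the fluorine, the larger groups, lay on opposite sides instead of meeting. The main cost was thought to be the methylene pushing against H10, much like a methyl group passing a hydrogen, though somewhat eased as the fused ring tied the methylene back and denied it a bulky rotor. The contact between H4 and the fluorine seemed milder, adding only a little, and perhaps even slightly attractive, as the amide-bearing ring polarised H4. Lost conjugation at the twisted minimum was expected to return some energy at the plane and trim the barrier a little. At the crossing point the forecaster pictured both rings bending away from each other, the central bond stretching and the geometry sitting just off exact planarity. The methoxy and amide groups were dismissed as too remote to matter, and the start was pictured as substantially twisted.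

The zero is the starting form, in gas-phase electronic energy, except where stated. The calculated path climbs over a 13.0 kcal/mol barrier in electronic energy. The path began from a single starting conformer. The same crossing carries a barrier of 14.4 kcal/mol in free energy at 298 K, low modes treated after Grimme. The step ends 1.3 kcal/mol above its start in electronic energy. The free energy of the step at 298 K comes to 1.0 kcal/mol. The end form sits behind a return barrier of 11.7 kcal/mol in electronic energy. The geometry of the crossing follows. Before the turn the twist about C5-C7 is about 60°, at the saddle point 4°, after the turn about 65°. At the transition state the dihedral angle C3-C5-C7-C9 comes to -174°. Where C3 passes C10, H8···H10 closes to 1.85 Å in the transition state. Where C4 passes C9, H4···F1 closes to 1.95 Å at the transition state. At the transition state C5-C7 reads 1.51 Å; it is 1.49 Å before the turn and 1.49 Å after the turn. The angle C4-C5-C7 passes from 119° through 119° at the transition state to 120°.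

The forecast can now be set beside these results. The passage with C3 facing C9 was not computed. On the twist at the start the forecaster said 57°, which is about 3° too narrow. The potential approximates ωB97M-V in def2-TZVPD. On the barrier in electronic energy the forecaster said 8.0 kcal/mol, which is 5.0 kcal/mol too low.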